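In `CC(=O)O[c:6]1nc[cH:1][n:3][n:8]1.COB(OC)[C:9]#[CH:4]>>COB(OC)[c:9]1[cH:1]cn[c:6](OC(C)=O)[cH:4]1.[N:3]#[N:8]`, two bonds have to be made, C6-C4 and C1-C9, and two have to be broken, C6-N8 and N3-C1. The six-membered ring of `CC(=O)O[c:6]1nc[cH:1][n:3][n:8]1` holds three nitrogen atoms, among them the adjacent pair N3 and N8. C6 carries the acetyloxy group, and C6 and C1 are separated by two ring atoms on either side. The partner `[CH:4]#[C:9]B(OC)OC` offers a carbon-carbon triple bond: C9 bears the boron atom with its two methoxy groups, and C4 bears hydrogen. C4 joins C6 and C9 joins C1, so a new six-membered ring closes in `COB(OC)[c:9]1[cH:1]cn[c:6](OC(C)=O)[cH:4]1`, with the boron group on C9 and the acetyloxy group on C6. The pair N3 and N8 departs as `N#N`. How high does the saddle point of this change lie? From which point is that height counted, with which method, and in which medium? And where does the path end?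

The step drawn here, read from left to right, is a Diels-Alder reaction of a triazine or pyridazine with an alkyne in which dinitrogen leaves in the same kinetic step. From the saddle point the path followed at this level leads down to the aromatic ring and dinitrogen and passes the bicyclic adduct's geometry without stopping at a minimum.

The setting, unless another is named: electronic energy, ωB97M-V/def2-TZVP//B3LYP-D3(BJ)/def2-SVP, the gas phase, with a barrier measured from the separated molecules. Starting from the two molecules apart, the step has to cross a 21.7 kcal/mol barrier above the separated molecules, in electronic energy at ωB97M-V/def2-TZVP//B3LYP-D3(BJ)/def2-SVP in the gas phase. The reactant end of the path is a minimum of its own, the complex of the two partners, and a second count starts there. From that minimum the climb is a 28.6 kcal/mol barrier above the complex of the two partners, in electronic energy at ωB97M-V/def2-TZVP//B3LYP-D3(BJ)/def2-SVP in the gas phase. How far apart do the two zeros lie on the level that supplied the geometries? Counted from the complex of the two partners the barrier in electronic energy at B3LYP-D3(BJ)/def2-SVP in the gas phase is 10.4 kcal/mol higher than counted from the separated molecules. The depth of the complex is no sharp number here: in a double-zeta basis close partners borrow each other's basis functions, and that lowers both the complex and the transition state by a few kcal/mol against the separated molecules.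

The next question is the method, with the structures held fixed. On the geometries optimised at B3LYP-D3(BJ)/def2-SVP, the saddle point's and those of the minima on both sides, the barrier in electronic energy above the separated molecules in the gas phase comes to 16.9 kcal/mol at B3LYP-D3(BJ)/def2-SVP, 26.3 kcal/mol at B3LYP/6-31G(d), 17.7 kcal/mol at M06-2X/6-31G(d) and 21.7 kcal/mol at ωB97M-V/def2-TZVP. Each of the two single-point levels with the smaller basis can then be set against the level of the geometries. In the one comparison, in electronic energy in the gas phase, the change from B3LYP-D3(BJ)/def2-SVP to B3LYP/6-31G(d)//B3LYP-D3(BJ)/def2-SVP raises the barrier, counted from the separated molecules, by 9.4 kcal/mol (this shift includes the effect of dropping the dispersion correction). In the other comparison, in electronic energy in the gas phase, the change from B3LYP-D3(BJ)/def2-SVP to M06-2X/6-31G(d)//B3LYP-D3(BJ)/def2-SVP moves the barrier, counted from the separated molecules, by 0.8 kcal/mol: the two values count as about the same.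

The last variable is the medium, which replaces the gas phase by a continuum. One solvent enters through two continuum models: at B3LYP-D3(BJ)/def2-SVP, in electronic energy, a conductor-like polarizable continuum model of acetonitrile in place of the gas phase raises the barrier, counted from the separated molecules, by 2.7 kcal/mol, and at B3LYP-D3(BJ)/def2-SVP, in electronic energy, the SMD (solvation model based on density) continuum model of acetonitrile in place of the gas phase raises the barrier, counted from the separated molecules, by 2.8 kcal/mol. A second solvent enters through the same pair of models: at B3LYP-D3(BJ)/def2-SVP, in electronic energy, a conductor-like polarizable continuum model of toluene in place of the gas phase raises the barrier, counted from the separated molecules, by 1.5 kcal/mol, and at B3LYP-D3(BJ)/def2-SVP, in electronic energy, the SMD (solvation model based on density) continuum model of toluene in place of the gas phase raises the barrier, counted from the separated molecules, by 1.9 kcal/mol.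

There remains the far end of the path, where the new ring and dinitrogen stand. The step has a -90.8 kcal/mol reaction energy between the minima at the two ends of the path, in electronic energy at ωB97M-V/def2-TZVP//B3LYP-D3(BJ)/def2-SVP in the gas phase. It also has a -87.6 kcal/mol reaction energy between the minima at the two ends of the path, in electronic energy at B3LYP-D3(BJ)/def2-SVP in the gas phase.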